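`C1O[C@H:7]([CH3:5])[C@@H:8]1[OH:3]`

A ring of six reacting atoms at the saddle point, H3, O3, C8, C7, C5 and H5, carries the bond changes of the step `C1O[C@H:7]([CH3:5])[C@@H:8]1[OH:3]>>C(O[CH:7]=[CH2:5])[CH:8]=[O:3].[H][H]`. The steps of one class all share one pattern of changing bonds between the same elements; in this step a hydrogen-hydrogen bond forms, a carbon-carbon bond breaks, a carbon-hydrogen bond breaks, a hydrogen-oxygen bond breaks, a carbon-carbon single bond becomes a double bond and a carbon-oxygen single bond becomes a double bond; the members are steps that start from one molecule, taken from two public data sets and computed anew. The class takes in which changing bonds share an atom and leaves out all else in a structure; in size the members go up to 8 non-hydrogen atoms.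

The reactant is a neutral oxetane, a four-membered ring made of one oxygen, an unlabelled methylene carbon, C7 and C8. C7 is bonded to the ring oxygen and bears one hydrogen and a methyl group, whose carbon is C5. H5 is one of the three hydrogens on C5. C8 is bonded to the unlabelled methylene carbon and bears one hydrogen and a hydroxyl group, made up of O3 and H3. C7 and C8 are both stereocentres as drawn.

Two hydrogens are taken from different ends of the ring of reacting atoms: C5-H5 breaks and O3-H3 breaks, while H5-H3 forms. C7-C8, a bond of the oxetane, breaks in the same step, and the four-membered ring is opened. C5-C7 rises to a double bond and C8-O3 rises to a double bond. Besides dihydrogen, the product is an open chain in which C7 bears the ether oxygen and one hydrogen in a vinyl group ending at the methylene C5, and C8 is an aldehyde carbon bearing one hydrogen.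

B3LYP-D3(BJ)/def2-SVP, gas phase, for energies, geometries and harmonic frequencies alike; in this class one molecule passes through the saddle point, and both barriers count from the minimum at the reactant end of the path. No vibration is ever at rest; what all of them keep at absolute zero is the zero-point energy, and its change enters the barrier. -6.3 kcal/mol: that is the correction of this step, whose barrier is 69.4 kcal/mol in electronic energy and 63.1 kcal/mol with zero-point energy. Counted over 41 of the class's steps, the correction has a median of -7.3 kcal/mol; the middle four fifths reach from -8.4 kcal/mol to -6.2 kcal/mol; the step told here lies inside that range. The rule to carry over: electronic barrier less 7.3 kcal/mol gives the barrier with zero-point energy, within 1.1 kcal/mol for at least four in five counted steps. Here: 62.1 kcal/mol with the median correction, 63.1 kcal/mol by the calculation: 1.0 kcal/mol apart, inside the margin. B3LYP-D3(BJ)/def2-SVP puts this step's electronic barrier too low: on the same geometries ωB97M-V/def2-TZVP gives 79.1 kcal/mol.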